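`C[C-:9](C)[N+:2]#[CH:8].CN(C)[C:6]#[N:1]`

Study notes, one step, read from the drawing. On the left, C9 carries two methyl groups and the formal negative charge, and it is bonded to N2, which carries the formal positive charge. C8, at the other end, bears one hydrogen and has a triple bond to N2. In the second molecule, C6 bears a dimethylamino group and has a triple bond to N1, and neither C6 nor N1 has anything else on it. The whole change as drawn is `C[C-:9](C)[N+:2]#[CH:8].CN(C)[C:6]#[N:1]>>CN(C)[C:6]1=[N:1][C:9](C)(C)[N:2]=[CH:8]1`.

As drawn, from left to right, this step is a 1,3-dipolar cycloaddition of a nitrile ylide to a cyano group.

Partner A is `[CH:8]#[N+:2][C-:9](C)C`, which bears N2, C8 and C9, and partner B is `CN(C)[C:6]#[N:1]`, which bears N1 and C6.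

Two bonds form, C8-C6 and C9-N1. The drawn triple bonds C6-N1 and N2-C8 end as double bonds. The product is a five-membered ring. The open questions: how far has each new bond come at the saddle point, where does that point lie between the two ends, what does each partner pay to get there, and how high is the climb?

The bond orders are of Wiberg's kind, in the IAO basis, at B3LYP-D3(BJ)/def2-SVP. The optimised saddle point has 2.27 Å for C8-C6 and 2.25 Å for C9-N1 at the transition state. At the other end stand a C8-C6 distance of 1.50 Å at the product end of the path and a C9-N1 distance of 1.46 Å. In bond orders, the calculation has C8-C6 with a bond order of 0.29 at the transition state and C9-N1 with a bond order of 0.23. The existing bonds show C6-N1 with a bond order of 2.50 and N2-C9 with a bond order of 1.46. On average the two forming bonds stand at 25% of their change in bond order. Placing it on the path, this is an early transition state. The path has a single stage, and the saddle point has a single imaginary frequency of 421i cm-1.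

Which frontier orbital pair sits closer? The gap from the HOMO of partner B to the LUMO of partner A at B3LYP-D3(BJ)/def2-SVP, 6.5 eV, is larger than the gap from the HOMO of partner A to the LUMO of partner B at B3LYP-D3(BJ)/def2-SVP, 6.2 eV.

Now the energies. What follows is electronic energy at ωB97M-V/def2-TZVP on geometries from B3LYP-D3(BJ)/def2-SVP in the gas phase, with each barrier counted from the complex of the two partners, wherever nothing else is named. What does it cost to bend each partner into shape? The electronic distortion energy of partner A at B3LYP-D3(BJ)/def2-SVP in the gas phase, 14.9 kcal/mol, is larger than that of partner B, 10.5 kcal/mol. Against that stands an electronic interaction energy of -21.4 kcal/mol between the two distorted partners at the transition state at B3LYP-D3(BJ)/def2-SVP in the gas phase.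

How high is the climb? The calculation gives a barrier of 13.8 kcal/mol in electronic energy above the complex of the two partners at ωB97M-V/def2-TZVP//B3LYP-D3(BJ)/def2-SVP in the gas phase. And where does the step end? The path closes with a reaction energy that comes to -64.1 kcal/mol in electronic energy between the minima at the two ends of the path at ωB97M-V/def2-TZVP//B3LYP-D3(BJ)/def2-SVP in the gas phase.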